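The trifluoromethyl member is drawn as `C[N+:2]([B-:9](F)(F)[CH2:4][C:3](C(F)(F)F)=[CH2:1])=[CH2:5]>>C[N:2]([B:9](F)F)[CH2:5][CH2:1][C:3](C(F)(F)F)=[CH2:4]`, and the 3-cyanophenyl member as `C[N+:2]([B-:9](F)(F)[CH2:4][C:3](c1cccc(C#N)c1)=[CH2:1])=[CH2:5]>>C[N:2]([B:9](F)F)[CH2:5][CH2:1][C:3](c1cccc(C#N)c1)=[CH2:4]`. The two reactions shown share their class: either one, taken from left to right as drawn, is a transfer of the allyl group from boron to the imine carbon within the adduct of an allylborane with an imine, over a ring of six, giving an aminoborane.

The single change between the two structures is the group on C3: a trifluoromethyl group in the trifluoromethyl member, a 3-cyanophenyl group in the 3-cyanophenyl member. On the left-hand side of each reaction stands one molecule with two formal charges, positive on N2 and negative on B9. N2 carries a methyl group, is double-bonded to the methylene carbon C5 and is bonded to B9. B9 carries two fluorine atoms and the methylene carbon C4, and C4 is joined to C3, which is double-bonded to the methylene end C1. On the right-hand side stands one neutral molecule, an aminoborane: B9 has three neighbours, N2 and the two fluorine atoms, and a chain of C5 and C1 links N2 to C3, which now ends in the methylene carbon C4. In both reactions the new bond is C1-C5, and C4-B9 is lost. C3-C4 rises to a double bond. C1-C3 drops to a single bond. N2-C5 drops to a single bond. The changed group is bonded to C3 on each side, an atom whose bonds change. In the trifluoromethyl member the carbon bonded to C3 bears three fluorine atoms. In the 3-cyanophenyl member a ring carbon is bonded to C3, and the cyano group stands meta to that ring carbon.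

In the solvent model no structure is relaxed again: reactants and products stand as optimised in the gas phase; one definition serves both members: right-hand side less left-hand side, taken between the reactant and the product, each at its lowest located minimum; what is compared throughout is the electronic reaction energy at B3LYP-D3(BJ)/def2-SVP; lower means more negative or less positive, and a lower member is named only where the two differ by more than 1.0 kcal/mol. Taken in the gas phase, the reaction energy is -21.6 kcal/mol in the trifluoromethyl member's case and -24.0 kcal/mol in the 3-cyanophenyl member's, so that the 3-cyanophenyl member lies 2.4 kcal/mol lower. In a conductor-like polarizable continuum model of acetonitrile the reaction energy of the trifluoromethyl member is -17.1 kcal/mol and that of the 3-cyanophenyl member -18.8 kcal/mol; the two differ by 1.7 kcal/mol, with the 3-cyanophenyl member the lower. Run the 3-cyanophenyl member's reaction forwards and the trifluoromethyl member's backwards, on paper: the energy of that exchange is the 3-cyanophenyl member's reaction energy less the trifluoromethyl member's. Between the gas phase and the conductor-like model of acetonitrile the shifts in reaction energy are +4.5 kcal/mol for the trifluoromethyl member, +5.2 kcal/mol for the 3-cyanophenyl member: the difference goes from -2.4 kcal/mol to -1.7 kcal/mol, a change of 0.7 kcal/mol. For 182 counted pairs from 134 reactions of the class, the median sizes are 5.5 kcal/mol for the shift of a reaction energy and 0.6 kcal/mol for the change of a difference; in eight pairs out of ten the change stays at 1.2 kcal/mol or less; ranking is possible in the gas phase for 102 pairs: in the conductor-like model of acetonitrile the ranking comes out the same in 86, opposite in none, too close to call in 16; this pair is one of the pairs counted for the class. If a further pair from the class is to be judged, the difference in the gas phase serves as the estimate in the conductor-like model of acetonitrile, to within 1.2 kcal/mol eight times out of ten; in 86 of the 102 ranked pairs the lower member stays the same; for a single reaction energy the median shift is 5.5 kcal/mol: at least twice a difference's 0.6 kcal/mol; what is measured is the change of medium, not the error of the continuum model. Carried over unchanged, this pair's difference would be off by 0.7 kcal/mol, within the 1.2 kcal/mol allowed; in the gas phase as in the conductor-like model of acetonitrile, the lower reaction energy belongs to the 3-cyanophenyl member.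

How often such an estimate holds was counted on some computed cases of the class; for further cases it may hold less often.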